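The reactant `N[C:1](=[O:9])[C:4](N)(N)[CH:8]=O` is built around a central carbon, C4, that carries four substituents: two amino groups, the formyl carbon C8 and the amide carbon C1. C1 in turn bears an amino group of its own and the carbonyl oxygen O9. In the product `N[C:4](N)=[C:1](N)[O:9][CH:8]=O` the formyl group sits on O9, and C1 and C4 are joined by a double bond with all three amino groups still in place. Written with labels, the step is `N[C:1](=[O:9])[C:4](N)(N)[CH:8]=O>>N[C:1]([O:9][CH:8]=O)=[C:4](N)N`. Reading the two structures against each other gives the list of changes. C8-O9 forms. C4-C8 breaks. C4-C1 rises to a double bond, and C1-O9 drops to a single bond. The formyl group thus moves from carbon to oxygen, and the reacting atoms C1, O9, C8 and C4 form a ring of four atoms at the transition state.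

From the structures alone, the forecaster reasoned that the amino group on C1 should make O9 a good nucleophile and that C8 should be a good electrophile. It therefore expected the new bond to oxygen to start changing before the bond from C8 to C4 gives way. The forecaster thought that the amino groups on C4 would then push electron density toward C1 as the formyl group departs. It reasoned that the small ring would add to the cost, but that the amino groups should bring the cost down to a middling barrier. Making and breaking were expected to overlap, so the forecaster pictured a transition state midway between the two ends. The forecaster judged that a ring-closed form with separated charges would be no stable species, so that the path should pass through one transition state in a single smooth stage.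

The path itself can now be followed from the reactant end. Two conventions come beforehand: what follows is electronic energy at B3LYP-D3(BJ)/def2-SVP in the gas phase wherever nothing else is named, with each barrier counted from the minimum at the reactant end of the path, and by bond order is meant the Wiberg bond order in the IAO basis, by charge the IAO charge. The pair of bonds at C8 is what there is to look at in the opening part of the stretch: at 24% of the stretch of the path in which the bonds change the electronic energy at B3LYP-D3(BJ)/def2-SVP in the gas phase is 35.2 kcal/mol above the minimum at the reactant end of the path, with C8-O9 at 2.16 Å (bond order 0.12), C4-C8 at 1.82 Å (0.70). The next place to examine the same two bonds is the top of the profile, where at 53% of that stretch the energy is 56.6 kcal/mol, with C8-O9 at 1.72 Å (bond order 0.52), C4-C8 at 2.13 Å (0.33). The climb to this point comes out as a 56.6 kcal/mol barrier in electronic energy above the minimum at the reactant end of the path at B3LYP-D3(BJ)/def2-SVP in the gas phase. A single-point energy on the same geometries yields a 58.3 kcal/mol barrier in electronic energy above the minimum at the reactant end of the path at ωB97M-V/def2-TZVP//B3LYP-D3(BJ)/def2-SVP in the gas phase. On the height of the climb, the blind forecast of 26.0 kcal/mol for the barrier in electronic energy above the minimum at the reactant end of the path at B3LYP-D3(BJ)/def2-SVP in the gas phase lies 30.6 kcal/mol under the calculated value. The blind forecast that the transition state would be central holds: judged by how far the bond changes have come, the transition state is central. As for the number of stages, the forecast that the path would run in one stage holds: along the path the bonds change in one stage. Turning to the sequence of the two bonds at C8: the forecast that C8-O9 would change before C4-C8 along the path has the numbers leaning against it: the bond orders put the breaking of C4-C8 ahead, though not by enough on every measure for a firm call.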